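In `COC(=O)[c:5]1c(=O)o[cH:3][cH:7][cH:2]1.CO/[CH:8]=[CH:4]/C>>COC(=O)[C@@:5]12C(=O)O[C@@H:3]([CH:7]=[CH:2]1)[C@H:4](C)[C@H:8]2OC`, C5-C8 and C3-C4 have to be made, but what has to be broken, and what does each side look like?

The step drawn here, read from left to right, is a Diels-Alder reaction of a 2-pyrone with an alkene.

Take the two molecules on the left in turn. The pyrone `COC(=O)[c:5]1[cH:2][cH:7][cH:3]oc1=O` is a six-membered ring holding one ring oxygen, with a ring carbonyl group next to that oxygen. Its partner `C/[CH:4]=[CH:8]/OC` is an open-chain alkene, drawn with its methoxy and methyl groups trans. In the pyrone, C5 is the ring carbon next to the carbonyl and bears the methyl ester group. C3 lies on the other side of the ring oxygen and bears a hydrogen. On the alkene, C8 bears the methoxy group and a hydrogen, and C4 bears the methyl group and a hydrogen.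

C5-C8 forms between the ester-bearing ring carbon and the methoxy-bearing alkene carbon. C3-C4 forms between the oxygen-bound ring carbon and the methyl-bearing alkene carbon. Drawn with localised double bonds, the pyrone has one at C5-C2 and one at C7-C3, with C2-C7 single between them. Nothing is severed outright. C5-C2 drops to a single bond, C7-C3 drops to a single bond and C8-C4 drops to a single bond, while C2-C7 rises to a double bond.

The product `COC(=O)[C@:5]12[CH:2]=[CH:7][C@H:3](OC1=O)[C@H:4](C)[C@H:8]2OC` is a bridged bicycle with C5 and C3 as its bridgeheads. Three two-atom bridges link them: the lactone carbonyl carbon and oxygen, then C2 and C7, then C8 and C4. C5, C3, C4 and C8 are each drawn as stereocentres.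

Each reaction energy is taken between the separate, relaxed molecules of the two sides; only the level of the energy changes: the geometries are those of B3LYP-D3(BJ)/def2-SVP; electronic energies in the gas phase are used throughout.

From M06-2X/def2-TZVP to ωB97M-V/def2-TZVP this step's reaction energy goes from -24.1 kcal/mol to -28.8 kcal/mol: the reaction energy shifts by -4.7 kcal/mol.

For this class (317 counted steps), the shift has a median of -4.1 kcal/mol, eight of ten from -4.7 kcal/mol to -3.5 kcal/mol; among those counted, this step lies at the lower end of that span.

For a further step of this class, the reaction energy at ωB97M-V/def2-TZVP is estimated as the one at M06-2X/def2-TZVP less 4.1 kcal/mol, give or take 0.6 kcal/mol, as far as that span reaches from the median; the margin is on the shift between the two levels alone, not on how accurate either level is.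

Applied to this step, the rule turns -24.1 kcal/mol into -28.2 kcal/mol (less 4.1 kcal/mol); at ωB97M-V/def2-TZVP the calculation gives -28.8 kcal/mol, a gap of 0.6 kcal/mol, inside the margin.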